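Start with what the drawings settle. `O=[C:7]1[CH2:5][CH:1]=[CH:8][C@H:2](C(=O)C(F)(F)F)[O:4]1` and `N#Cc1ccc([C@@H:2]2[CH:8]=[CH:1][CH2:5][C:7](=O)[O:4]2)cc1` are lactones that differ in one group on C2: a trifluoroacetyl group in one, a 4-cyanophenyl group in the other. C2 also carries the ring oxygen O4, and C2-O4 breaks in the reaction. C5-C7 breaks as well, carbon dioxide leaves, and a diene remains with the group on its terminal carbon C2. The changed group stands directly on an atom that loses a bond.

What could such a group do to the barrier? The forecaster reasoned that positive charge would build on C2 as C2-O4 broke. It reasoned that the ring of the 4-cyanophenyl group would spread this charge in spite of the cyano group. The forecaster thought that a carbonyl on C2 would penalise such charge, with the trifluoromethyl group behind it pulling still harder. The forecaster expected the 4-cyanophenyl member to have the lower barrier and guessed a figure for the gap.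

Energies are given in electronic energy at ωB97M-V/def2-TZVP//B3LYP-D3(BJ)/def2-SVP in the gas phase, unless something else is named, and a barrier is counted from the reactant at its lowest located minimum. The blind forecast that the 4-cyanophenyl member would have the lower barrier holds: the barrier in electronic energy above the reactant at its lowest located minimum at ωB97M-V/def2-TZVP//B3LYP-D3(BJ)/def2-SVP in the gas phase for the 4-cyanophenyl member, 39.5 kcal/mol, is lower than that for the trifluoroacetyl member, 47.1 kcal/mol. On its size, the blind forecast of 4.0 kcal/mol for the gap by which the 4-cyanophenyl member would lie below the other, both barriers taken in electronic energy above the reactant at its lowest located minimum at ωB97M-V/def2-TZVP//B3LYP-D3(BJ)/def2-SVP in the gas phase, came out 3.6 kcal/mol too small. Taken from one member to the other, the barrier in electronic energy above the reactant at its lowest located minimum at ωB97M-V/def2-TZVP//B3LYP-D3(BJ)/def2-SVP in the gas phase of the trifluoroacetyl member lies 7.6 kcal/mol above that of the 4-cyanophenyl member.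

A gap between barriers leaves the transition states still to be inspected, one member at a time. By bond order is meant the Wiberg bond order in the IAO basis, at B3LYP-D3(BJ)/def2-SVP. The bond to ask about is C2-O4, on the atom carrying the changed group, and the one to hold it against is C5-C7. At the transition state of the trifluoroacetyl member, C2-O4 is further along than C5-C7, and C2-O4 is further along than C5-C7 at the transition state of the 4-cyanophenyl member.

Those are statements within each member. What happens when the two are set side by side? The two members are about the same in the mean share of their change in bond order that the two breaking bonds have made, the share of its change in bond order that C5-C7 has made and the share of its change in bond order that C2-O4 has made, all at the transition state. How evenly do the two bonds change in each member? The synchronicity at the transition state of the 4-cyanophenyl member, 0.61, is smaller than that at the transition state of the trifluoroacetyl member, 0.68. Where on the path does each saddle point stand? The transition state is central in both members. And where does the step end? The reaction energy in electronic energy between the separate, relaxed molecules of the two sides at ωB97M-V/def2-TZVP//B3LYP-D3(BJ)/def2-SVP in the gas phase for the trifluoroacetyl member, -4.5 kcal/mol, is lower than that for the 4-cyanophenyl member, -2.3 kcal/mol.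

One check remains: how much of the barrier gap hangs on the method? The barrier in electronic energy above the reactant at its lowest located minimum at B3LYP-D3(BJ)/def2-SVP in the gas phase for the 4-cyanophenyl member, 32.2 kcal/mol, is lower than that for the trifluoroacetyl member, 40.0 kcal/mol.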